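Look at what the drawing gives you before any calculation: `[NH:6]=[CH2:3].C=C(C)C(=O)[OH:9]>>C=C(C)C(=O)[O:9][NH:6][CH3:3]`. On the left stands a molecule of two heavy atoms: N6 bears one hydrogen, C3 is a methylene end, and a double bond joins them. Next to it stands a carboxylic acid. O9 is its hydroxyl oxygen, H9 is the hydrogen on that oxygen, and the carbonyl carbon next to O9 bears a carbon with a methyl group and a methylene end of its own. What does the product tell you? O9 is now bonded to N6, N6 keeps its own hydrogen, and H9 has ended up on C3, which is now a methyl group. Count the changes with me: O9-H9 breaks, N6-O9 forms, C3-H9 forms, and C3-N6 drops to a single bond. At the saddle point of this step, the reacting atoms C3, N6, O9 and H9 form a ring of four atoms. That saddle point and the minima on both sides were optimised at B3LYP-D3(BJ)/def2-SVP, and every other level here is a single point on those geometries. Two questions stand open for you. How high is this barrier? And how far does its value differ from level to level? Unless something else is named, an energy here is an electronic energy at B3LYP-D3(BJ)/def2-SVP in the gas phase, and a barrier is counted from the separated molecules. Take the shifts now. What does the dispersion term do? At B3LYP-D3(BJ)/def2-SVP, in electronic energy, the D3(BJ) dispersion term lowers the barrier, counted from the separated molecules, by 3.2 kcal/mol. And what about ωB97M-V/def2-TZVP? Set against B3LYP-D3(BJ)/def2-SVP, ωB97M-V/def2-TZVP//B3LYP-D3(BJ)/def2-SVP raises the barrier, counted from the separated molecules, by 9.4 kcal/mol, both in electronic energy in the gas phase. Now for the barriers themselves: what value does each level give? On the geometries optimised at B3LYP-D3(BJ)/def2-SVP, the saddle point's and those of the minima on both sides, the barrier in electronic energy above the separated molecules in the gas phase comes to 70.3 kcal/mol at B3LYP-D3(BJ)/def2-SVP, 73.5 kcal/mol at B3LYP/def2-SVP and 79.7 kcal/mol at ωB97M-V/def2-TZVP.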